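Bonds to make, read off `FC(F)(F)c1cccc([N:2]=[N+:3]=[N-:7])c1.C[C:4]#[C:1]Br>>C[c:4]1[n:7][n:3][n:2](-c2cccc(C(F)(F)F)c2)[c:1]1Br`: N2-C1 and N7-C4, the two that form. Nothing on my list breaks outright. N3-N7 starts as a drawn double bond and C1-C4 as a drawn triple bond, and each ends as a bond inside the new ring.

Partner by partner, then. The azide `FC(F)(F)c1cccc([N:2]=[N+:3]=[N-:7])c1` is a chain of three nitrogens: N2 is bonded to the aryl ring, N3 in the middle carries the formal plus charge, and N7 at the end carries the formal minus charge. On the aryl ring the trifluoromethyl group stands meta to N2. The bromoalkyne `C[C:4]#[C:1]Br` has two alkyne carbons: C1 carries the bromine and C4 carries the methyl group.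

Now join the ends. Three atoms from the azide and two from the alkyne close a ring of five atoms in the product `C[c:4]1[n:7][n:3][n:2](-c2cccc(C(F)(F)F)c2)[c:1]1Br`, a triazole. Walking round that ring as drawn: C1, N2, N3, N7, C4, and back to C1. So N2, the nitrogen with the aryl ring, ends up next to the bromine carbon, and N7 ends up next to the methyl carbon. N3 and N7 are bare ring nitrogens in the product, and the formal charges of the azide chain are gone as drawn. The aryl ring, the bromine and the methyl group all stay on the atoms that carried them.

N2-C1 and N7-C4 form in the same step, and that step has one saddle point between the complex of azide and alkyne and the product. What I want to pin down next: how high is that saddle point?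

No structure was relaxed in a solvent: each number there rests on single points at the gas-phase geometries and is set against the gas phase; energies are electronic, at B3LYP-D3(BJ)/def2-SVP, the barrier counted from the complex of the two partners; 0.5 kcal/mol or less counts as about the same. The calculation gives this step a barrier of 22.9 kcal/mol in the gas phase. For acetonitrile, the conductor-like model raises the barrier by 1.1 kcal/mol; SMD raises it by 0.3 kcal/mol: the second counts as about the same as in the gas phase. For toluene, the conductor-like model raises the barrier by 0.6 kcal/mol; SMD lowers it by 0.6 kcal/mol. Acetonitrile and toluene leave the barrier about where the other does, 0.5 kcal/mol apart, both in the conductor-like model. The charges are IAO charges. The labelled atoms are N2, N3 and N7 of the azide chain and C1 and C4 of the alkyne; at them N2-C1 and N7-C4 form, while N3-N7 and C1-C4 go from the drawn double and triple bonds to ring bonds. Signs aside, the labelled atoms bear 0.25 e less charge at the transition state than at the reactant end of the path. Of every 100 steps computed alike whose labelled atoms bear over 0.10 e less charge, signs aside, at the transition state, acetonitrile in the conductor-like model lowers the barrier in 31, leaves it about the same in 37 and raises it in 32: this step is one of the 32 with the higher barrier; in SMD acetonitrile leaves this step's barrier about the same.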